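The ring of atoms in which the bonds change is where we start, and we write it out inside the whole reaction: `[CH2:6]=[N+:8]=[N-:1].COC(OC)[C:9]#[C:7]C>>COC(OC)[C:9]1=[C:7](C)[CH2:6][N:8]=[N:1]1`. At the saddle point the reacting atoms form a ring of five: C6, N8 and N1 from the three-atom chain of `C=[N+]=[N-]`, with C9 and C7 from the triple bond of `CC#CC(OC)OC`.

As drawn, from left to right, this step is a 1,3-dipolar cycloaddition of a diazo compound to an alkyne.

Let us read the labels on the board. C6 is the methylene carbon and N1 the terminal nitrogen. C9 carries the dimethoxymethyl group and C7 carries the methyl group. Two bonds form, C6-C7 and N1-C9. C6-N8 drops to a single bond, C7-C9 drops from a triple to a double bond, and in the product the five-membered ring is closed. On the left N8 bears a formal positive charge and N1 a formal negative one; in the product both are neutral.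

We have one set of geometries: the saddle point and the minima on both sides were optimised at B3LYP-D3(BJ)/def2-SVP in the gas phase. Every other level is a single point on those structures. So how high is this saddle point, and what number does each level give for it? As a convention, unless the sentence names something else, read every energy as electronic energy at B3LYP-D3(BJ)/def2-SVP in the gas phase and every barrier as measured from the separated molecules.

On the optimised structures the calculation finds a barrier that comes to 14.5 kcal/mol above the separated molecules, in electronic energy at B3LYP-D3(BJ)/def2-SVP in the gas phase. We leave the dispersion term aside for the next single point, which gives a barrier that comes to 20.8 kcal/mol above the separated molecules, in electronic energy at B3LYP/def2-SVP//B3LYP-D3(BJ)/def2-SVP in the gas phase. Now a new method comes to the board, and its entry is a barrier that comes to 17.1 kcal/mol above the separated molecules, in electronic energy at M06-2X/6-311+G(d,p)//B3LYP-D3(BJ)/def2-SVP in the gas phase. The same method with another basis set has a barrier that comes to 19.2 kcal/mol above the separated molecules, in electronic energy at M06-2X/def2-TZVP//B3LYP-D3(BJ)/def2-SVP in the gas phase. The third method, with its first basis set, yields a barrier that comes to 17.5 kcal/mol above the separated molecules, in electronic energy at ωB97X-D/def2-SVP//B3LYP-D3(BJ)/def2-SVP in the gas phase. Its second basis set brings us to a barrier that comes to 19.9 kcal/mol above the separated molecules, in electronic energy at ωB97X-D/def2-TZVP//B3LYP-D3(BJ)/def2-SVP in the gas phase.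

What about the far end of the step, the product set against the two starting molecules? The geometry's own level gives a -55.0 kcal/mol reaction energy between the separate, relaxed molecules of the two sides, in electronic energy at B3LYP-D3(BJ)/def2-SVP in the gas phase. With the dispersion term left aside, we write down a -48.8 kcal/mol reaction energy between the separate, relaxed molecules of the two sides, in electronic energy at B3LYP/def2-SVP//B3LYP-D3(BJ)/def2-SVP in the gas phase. The next entry is a -54.1 kcal/mol reaction energy between the separate, relaxed molecules of the two sides, in electronic energy at M06-2X/6-311+G(d,p)//B3LYP-D3(BJ)/def2-SVP in the gas phase. Beside it we put a -51.2 kcal/mol reaction energy between the separate, relaxed molecules of the two sides, in electronic energy at M06-2X/def2-TZVP//B3LYP-D3(BJ)/def2-SVP in the gas phase. The third method supplies a -60.7 kcal/mol reaction energy between the separate, relaxed molecules of the two sides, in electronic energy at ωB97X-D/def2-SVP//B3LYP-D3(BJ)/def2-SVP in the gas phase. Our last entry here is a -55.1 kcal/mol reaction energy between the separate, relaxed molecules of the two sides, in electronic energy at ωB97X-D/def2-TZVP//B3LYP-D3(BJ)/def2-SVP in the gas phase.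

Back to the saddle point: how far does each level stand from the geometry's own level? We begin with the dispersion term, where at B3LYP-D3(BJ)/def2-SVP, in electronic energy, the D3(BJ) dispersion term lowers the barrier, counted from the separated molecules, by 6.3 kcal/mol. For the first basis set of the second method, set against B3LYP-D3(BJ)/def2-SVP, M06-2X/6-311+G(d,p)//B3LYP-D3(BJ)/def2-SVP raises the barrier, counted from the separated molecules, by 2.6 kcal/mol; both barriers are in electronic energy in the gas phase. With its other basis set, set against B3LYP-D3(BJ)/def2-SVP, M06-2X/def2-TZVP//B3LYP-D3(BJ)/def2-SVP raises the barrier, counted from the separated molecules, by 4.7 kcal/mol; both barriers are in electronic energy in the gas phase. Moving to the third method, set against B3LYP-D3(BJ)/def2-SVP, ωB97X-D/def2-SVP//B3LYP-D3(BJ)/def2-SVP raises the barrier, counted from the separated molecules, by 3.0 kcal/mol; both barriers are in electronic energy in the gas phase. The last line on the board is its second basis set: set against B3LYP-D3(BJ)/def2-SVP, ωB97X-D/def2-TZVP//B3LYP-D3(BJ)/def2-SVP raises the barrier, counted from the separated molecules, by 5.4 kcal/mol; both barriers are in electronic energy in the gas phase.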